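Look at the groups on the reacting atoms in `C[C:8](Cl)=[C:7]=O.[CH2:2]=[O:3]>>C[C@@:8]1(Cl)[C:7](=O)[O:3][CH2:2]1`: you see a methyl group and a chlorine atom on C8, and C8 is double-bonded to C7, which carries a double-bonded oxygen of its own. As drawn, from left to right, this step is a [2+2] cycloaddition of a ketene with a carbonyl compound to a beta-lactone. What are the two molecules on the left? You have the ketene `C[C:8](Cl)=[C:7]=O` and formaldehyde `[CH2:2]=[O:3]`, where C2 bears two hydrogens and is double-bonded to O3. What stands on the right? One molecule, the beta-lactone `C[C@:8]1(Cl)[CH2:2][O:3][C:7]1=O`. Its ring has four members, three carbons and one oxygen. Which bonds are new? C8-C2 forms, and C7-O3 forms. And which double bonds are gone? C8-C7 drops to a single bond, and C2-O3 drops to a single bond. You can also read one stereocentre off the product, at C8, which bears the methyl group, the chlorine atom, C7 and C2. Electronic energies in the gas phase are used throughout; the geometries come from B3LYP-D3(BJ)/def2-SVP and stay the same at both levels; each reaction energy is taken between the separate, relaxed molecules of the two sides. At B3LYP-D3(BJ)/def2-SVP this step's reaction energy is -42.1 kcal/mol; at B3LYP-D3(BJ)/def2-TZVP it is -36.7 kcal/mol; that is a shift of +5.4 kcal/mol. Within the class, over 383 counted steps, the median shift is +6.3 kcal/mol, with eight of ten between +5.4 kcal/mol and +7.4 kcal/mol; this step, one of those counted, lies at the lower end of that span. For a further step in this class, add 6.3 kcal/mol to its reaction energy at B3LYP-D3(BJ)/def2-SVP to estimate the one at B3LYP-D3(BJ)/def2-TZVP; the margin is 1.1 kcal/mol, as far as that span reaches from the median; such a margin covers the move from one level to the other and says nothing of the error left at the second. Worked on this step, -42.1 kcal/mol plus 6.3 kcal/mol makes -35.8 kcal/mol, where B3LYP-D3(BJ)/def2-TZVP gives -36.7 kcal/mol; the difference, 0.9 kcal/mol, is inside the margin.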